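The starting molecule `C=[C:1](C)[NH:5][C:8](=O)[N:4](C)O` is a urea: one nitrogen carries an isopropenyl group and a hydrogen, the other a methyl and a hydroxyl group. The products are the enamine `C=[C:1](C)[N:4](C)O` and isocyanic acid, `O=[C:8]=[NH:5]`. N4-C1 forms, while N5-C1 and N4-C8 break, and the reacting atoms close a ring of four at the transition state. In the calculation, at the product end of the path the product molecules lie side by side in one complex.

Reactant end of the path, transition state, product end: in that order, the labelled atoms' IAO charges, at B3LYP-D3(BJ)/def2-SVP, in e: C1 0.12, 0.21, 0.11; N5 -0.33, -0.48, -0.48; C8 0.49, 0.48, 0.51; N4 -0.08, 0.14, -0.01.

N4 is the urea nitrogen that bears the methyl and the hydroxyl group, and it ends up on the alkene carbon; at the transition state N4 is more positive than at the reactant end of the path, by 0.22 e, and than at the product end, by 0.15 e. N5 is the nitrogen with the hydrogen, which leaves with the carbonyl group as isocyanic acid; the largest shift toward negative charge among the labelled atoms on the way to the transition state is N5's: 0.15 e. Summed without regard to sign, the charge on the labelled atoms is larger at the transition state than at either end of the path.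

Bond by bond, the Wiberg order (IAO basis, at B3LYP-D3(BJ)/def2-SVP) at the reactant end of the path, the transition state, the product end: N4-C1 0.00, 0.78, 1.13; N5-C1 1.05, 0.47, 0.01; N4-C8 1.06, 0.71, 0.02; N5-C8 1.13, 1.43, 2.00.

C1 is the substituted carbon of the isopropenyl group and C8 the carbonyl carbon, both of them partners of N4; among the bonds that form or break the one furthest along at the transition state is N4-C1, which forms, at 69% of its change in bond order; the one least far along is N4-C8, which breaks, at 34%. The Wiberg orders of an atom's own changing bonds, summed at the reactant end of the path, then at the transition state, then at the product end: N4 (N4-C1 and N4-C8): 1.06, 1.49, 1.15, with its highest value at the transition state; N5 (N5-C1 and N5-C8): 2.18, 1.90, 2.01, with its lowest value at the transition state. Highest at the transition state, by 0.10 or more against both ends, in 97, neither highest nor lowest by that much in 2, lowest in 1: that is how the sum of the orders of an atom's changing bonds stands in every 100 labelled nitrogen and oxygen atoms, in the steps computed for this set as this one was, that have two or more such bonds and are more positive at the transition state than at either end of the path; N4 is among the 97 with the highest sum at the transition state.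

For the swap of nitrogens at C1 with release of isocyanic acid, the calculation gives a barrier of 56.3 kcal/mol in electronic energy above the minimum at the reactant end of the path at ωB97M-V/def2-TZVP//B3LYP-D3(BJ)/def2-SVP in the gas phase.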